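`C[C:4](C)=[N+:6]=[N-:8].N#CC[N:7]=[CH2:5]`

Study notes: what "the barrier" means, worked through on one saddle point.

Two methyl groups sit on C4 of `C[C:4](C)=[N+:6]=[N-:8]`; C4 is joined to N6, and N8 stands at the end of that chain. In `N#CC[N:7]=[CH2:5]` the carbon C5 is a bare methylene end, double-bonded to N7, and N7 carries the cyanomethyl group. The product `C[C:4]1(C)[N:6]=[N:8][N:7](CC#N)[CH2:5]1` has a ring of five atoms. The methyl groups stay on C4 and the cyanomethyl group stays on N7.

As drawn, from left to right, this step is a 1,3-dipolar cycloaddition of a diazo compound to an imine.

Two bonds form, C4-C5 and N8-N7. C4-N6 drops to a single bond and C5-N7 drops to a single bond.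

What I want to pin down for this one saddle point: how high is it, counted from where, and does the number move when the level of theory changes?

Convention for everything below: here the level is ωB97M-V/def2-TZVP//B3LYP-D3(BJ)/def2-SVP in the gas phase, energies are told in electronic energy and a barrier is measured from the separated molecules, save where something else is named. On that convention the step carries a barrier that comes to 8.4 kcal/mol in electronic energy above the separated molecules at ωB97M-V/def2-TZVP//B3LYP-D3(BJ)/def2-SVP in the gas phase.

The separated molecules are one zero. The two partners also form a complex, a minimum of its own at the reactant end of the path. The climb out of that complex is a barrier that comes to 13.6 kcal/mol in electronic energy above the complex of the two partners at ωB97M-V/def2-TZVP//B3LYP-D3(BJ)/def2-SVP in the gas phase.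

How far apart do the two zeros lie at the level of the geometry? Counted from the complex of the two partners the barrier in electronic energy at B3LYP-D3(BJ)/def2-SVP in the gas phase is 7.2 kcal/mol higher than counted from the separated molecules. Keep basis-set superposition in mind: with a double-zeta basis, partners that sit close use each other's basis functions, so the complex and the saddle point both come out a few kcal/mol too low relative to the separated molecules.

Now the level of theory, with the geometries held as they are. What do the other levels make of the same structures? Level after level on the same structures (the saddle point and the minima on both sides, from B3LYP-D3(BJ)/def2-SVP), the barrier in electronic energy above the separated molecules in the gas phase reads 5.6 kcal/mol at B3LYP-D3(BJ)/def2-SVP, 8.1 kcal/mol at B3LYP-D3(BJ)/def2-TZVP, 8.2 kcal/mol at ωB97X-D/6-311+G(d,p), 8.1 kcal/mol at ωB97X-D/def2-SVP and 8.4 kcal/mol at ωB97M-V/def2-TZVP.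

Next, each shift against the geometry's own level, one at a time. Staying with the functional of the geometry and changing the basis, from B3LYP-D3(BJ)/def2-SVP to B3LYP-D3(BJ)/def2-TZVP//B3LYP-D3(BJ)/def2-SVP the barrier, counted from the separated molecules, rises by 2.5 kcal/mol; both barriers are in electronic energy in the gas phase. Changing the functional with the basis kept, from B3LYP-D3(BJ)/def2-SVP to ωB97X-D/def2-SVP//B3LYP-D3(BJ)/def2-SVP the barrier, counted from the separated molecules, rises by 2.5 kcal/mol; both barriers are in electronic energy in the gas phase. With that second functional on a different basis, from B3LYP-D3(BJ)/def2-SVP to ωB97X-D/6-311+G(d,p)//B3LYP-D3(BJ)/def2-SVP the barrier, counted from the separated molecules, rises by 2.6 kcal/mol; both barriers are in electronic energy in the gas phase.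

Last question: where does the step lead?

The path shows a -24.3 kcal/mol reaction energy in electronic energy between the minima at the two ends of the path at B3LYP-D3(BJ)/def2-SVP in the gas phase.

The path has a -29.9 kcal/mol reaction energy in electronic energy between the minima at the two ends of the path at ωB97M-V/def2-TZVP//B3LYP-D3(BJ)/def2-SVP in the gas phase.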